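`CC[N+:1](=[CH2:8])[O-:5].C1[CH:2]=[CH:7]1`

Two bonds have to be made in this step: C8-C2 forms and O5-C7 forms. The partners are `CC[N+:1](=[CH2:8])[O-:5]`, in which N1 carries a formal positive charge, an ethyl group, the methylene carbon C8 and the negatively charged oxygen O5, and `C1[CH:2]=[CH:7]1`, a three-membered carbocycle whose double bond lies between C2 and C7. As drawn, C8-N1 drops to a single bond and C2-C7 drops to a single bond, while N1 stays attached to O5 on both sides of the arrow. The product `CC[N:1]1[CH2:8][C@H:2]2C[C@H:7]2[O:5]1` holds a five-membered ring of N1, C8, C2, C7 and O5 that shares the C2-C7 edge with the retained three-membered ring. At the saddle point the reacting atoms form a ring of five atoms, and the approach is endo.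

The saddle point and the minima on both sides were optimised at B3LYP-D3(BJ)/def2-SVP in the gas phase; all other levels considered below are single points on those structures. Two things are open. By how much does the barrier of this one step differ when the energy is evaluated at another level? And how high is it in each case?

A convention is needed at this point: what follows is electronic energy at B3LYP-D3(BJ)/def2-SVP in the gas phase wherever nothing else is named, with each barrier counted from the separated molecules.

The shifts are taken in the order of the level names, beginning with the two basis sets paired with one functional. For the compact one of the pair, set against B3LYP-D3(BJ)/def2-SVP, M06-2X/6-31G(d)//B3LYP-D3(BJ)/def2-SVP raises the barrier, counted from the separated molecules, by 1.7 kcal/mol, both in electronic energy in the gas phase. For its triple-zeta, diffuse-augmented counterpart, set against B3LYP-D3(BJ)/def2-SVP, M06-2X/6-311+G(d,p)//B3LYP-D3(BJ)/def2-SVP raises the barrier, counted from the separated molecules, by 3.9 kcal/mol, both in electronic energy in the gas phase. For the remaining level, which shares its basis set with the geometry optimisation, set against B3LYP-D3(BJ)/def2-SVP, ωB97X-D/def2-SVP//B3LYP-D3(BJ)/def2-SVP raises the barrier, counted from the separated molecules, by 2.4 kcal/mol, both in electronic energy in the gas phase.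

The barriers themselves come next. The geometry's own level yields a barrier in electronic energy above the separated molecules at B3LYP-D3(BJ)/def2-SVP in the gas phase that comes to 1.9 kcal/mol. The single points then return, in the order used above, a barrier in electronic energy above the separated molecules at M06-2X/6-31G(d)//B3LYP-D3(BJ)/def2-SVP in the gas phase that comes to 3.6 kcal/mol. Next stands a barrier in electronic energy above the separated molecules at M06-2X/6-311+G(d,p)//B3LYP-D3(BJ)/def2-SVP in the gas phase that comes to 5.7 kcal/mol. The series of barriers closes with a barrier in electronic energy above the separated molecules at ωB97X-D/def2-SVP//B3LYP-D3(BJ)/def2-SVP in the gas phase that comes to 4.3 kcal/mol.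

What these calculations show is confined to this saddle point and these four levels. The reaction energies are treated separately and in the same sequence. The optimisation level has a -56.1 kcal/mol reaction energy in electronic energy between the separate, relaxed molecules of the two sides at B3LYP-D3(BJ)/def2-SVP in the gas phase. The single points supply a -64.1 kcal/mol reaction energy in electronic energy between the separate, relaxed molecules of the two sides at M06-2X/6-31G(d)//B3LYP-D3(BJ)/def2-SVP in the gas phase. There follows a -58.5 kcal/mol reaction energy in electronic energy between the separate, relaxed molecules of the two sides at M06-2X/6-311+G(d,p)//B3LYP-D3(BJ)/def2-SVP in the gas phase. The final entry is a -62.4 kcal/mol reaction energy in electronic energy between the separate, relaxed molecules of the two sides at ωB97X-D/def2-SVP//B3LYP-D3(BJ)/def2-SVP in the gas phase.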